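Amino, acetate and methyl groups sit on or next to the reacting atoms of the single molecule in `C[C:2](O[C:7](N)=[C:6](C)C)=[O:1]>>C[C:2]12O[C:7]1(N)[C:6](C)(C)[O:1]2`. The bonds that change in this step: a carbon-carbon bond forms, a carbon-oxygen bond forms, a carbon-carbon double bond becomes a single bond and a carbon-oxygen double bond becomes a single bond; the members of its class, steps that start from one molecule, drawn from a public data set and recomputed here, share this pattern. For the class it counts which bonds change and which of them share an atom, nothing else in the molecule; no member has more than 9 non-hydrogen atoms.

The reactant is the acetate ester of an enol. Its alkene carbon C7 bears the amino group and the ester oxygen, and its other alkene carbon C6 bears two methyl groups. The acetyl part holds the carbonyl carbon C2, which bears a methyl group and the carbonyl oxygen O1. C2 and C7 are the two carbons attached to the ester oxygen. C7-C2 forms between these two carbons, and C6-O1 forms between the carbonyl oxygen and the alkene carbon with the two methyl groups. C7-C6 drops to a single bond, and C2-O1 drops to a single bond. At the saddle point the reacting atoms C7, C2, O1 and C6 form a ring of four atoms. The product `C[C:6]1(C)[O:1][C:2]2(C)O[C:7]12N` is a bicycle whose two new rings share C7-C2: a three-membered ring closed by the ester oxygen and a four-membered ring that holds O1 and C6. C2 now bears a methyl group and two ring oxygens, C7 bears the amino group and the ester oxygen, and C6 bears two methyl groups and O1.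

Counted from the minimum at the reactant end of the path: electronic energies, gas phase, geometries from B3LYP-D3(BJ)/def2-SVP throughout. This step's barrier is 78.2 kcal/mol at B3LYP/def2-SVP and 77.1 kcal/mol at B3LYP-D3(BJ)/def2-SVP: it moves by -1.1 kcal/mol. The 118 steps of its class computed alike show -0.4 kcal/mol in the median for that change, eight of ten between -0.9 kcal/mol and +0.4 kcal/mol: this step lies under the lower end of that span. Between B3LYP/def2-SVP and B3LYP-D3(BJ)/def2-SVP the class's median move is small, -0.4 kcal/mol: on a next step of this class computed alike it is the allowance that counts: 0.8 kcal/mol around the barrier at B3LYP/def2-SVP with the median added, as in eight of ten or more of these steps. With nothing added this step's barrier at B3LYP/def2-SVP lies 1.1 kcal/mol from the one at B3LYP-D3(BJ)/def2-SVP; the class's median brings it to 77.8 kcal/mol, which is 0.7 kcal/mol off: within the allowance; that allowance is the span's longer side from the median: a step can lie beyond the end nearer the median and within the allowance. The 118 steps counted include this step.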